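The bonds to be made and broken are named by the atom labels in `C1CC1[C:9]#[N+:6][N-:3][CH:5]=[CH2:4]>>C1CC1[C:9]1=[N:6][N:3]=[CH:5][CH2:4]1`. As drawn, from left to right, this step is a 1,5-electrocyclisation of an N-vinyl nitrile imine. In the reactant, C9 is a carbon without hydrogen that bears a cyclopropyl group and is joined to N6 by a triple bond. N6 carries the formal positive charge and is joined by a single bond to N3, which carries the formal negative charge. N3 bears the vinyl group through C5, a carbon with one hydrogen, and C5 is joined by a double bond to C4, the methylene end of that group. The five atoms C9, N6, N3, C5 and C4 thus make up an open chain, with C9 and C4 at its two ends. The one bond that has to be made joins these ends: C9-C4 forms. As drawn, each link of the chain remains in place, so no bond has to break outright. The triple bond C9-N6 becomes a double bond. N3-C5 rises to a double bond. C5-C4 drops to a single bond. The formal charges on N6 and N3 are gone from the drawn product. No hydrogen changes its atom, and the three-membered ring of the cyclopropyl group is untouched. The product `[CH:5]1=[N:3][N:6]=[C:9](C2CC2)[CH2:4]1` is neutral and has a new five-membered ring, closed by C9-C4, in which the two nitrogens are neighbours, C9 bears the cyclopropyl group and C4 is a methylene group between two ring carbons. The geometries come from B3LYP-D3(BJ)/def2-SVP; the barriers, electronic energies in the gas phase, count from the reactant at its lowest located minimum. Between B3LYP-D3(BJ)/def2-SVP and ωB97M-V/def2-TZVP this step's barrier moves by -4.5 kcal/mol: from 16.5 kcal/mol to 12.0 kcal/mol. That move has a median of -3.3 kcal/mol in its class (99 steps computed alike) and runs from -4.6 kcal/mol to -2.9 kcal/mol in eight of ten: this step lies inside that span. What to allow for on a next step of this class computed alike: 1.3 kcal/mol around the barrier at B3LYP-D3(BJ)/def2-SVP with the class's median added, as in eight of ten or more of these steps. For this step too the sum came within the allowance: 13.2 kcal/mol, 1.2 kcal/mol from its barrier at ωB97M-V/def2-TZVP; taken as it is, the barrier at B3LYP-D3(BJ)/def2-SVP misses that at ωB97M-V/def2-TZVP by 4.5 kcal/mol; this step is one of the 99 steps counted.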